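`C[C:9]#[N+:3][O-:1].CC(=O)/[CH:7]=[CH:8]/Cl>>CC(=O)[C@@H:7]1[C:9](C)=[N:3][O:1][C@H:8]1Cl`

`C[C:9]#[N+:3][O-:1].CC(=O)/[CH:7]=[CH:8]/C(F)(F)F>>CC(=O)[C@@H:7]1[C:9](C)=[N:3][O:1][C@H:8]1C(F)(F)F`

Taken from left to right as drawn, each of the two reactions is a 1,3-dipolar cycloaddition of a nitrile oxide to an alkene.

One swap: the chlorine atom on C8 of the chloro member is a trifluoromethyl group in the trifluoromethyl member, attached there through its carbon. On the left-hand side of each reaction stand two separate molecules. One is the nitrile oxide, with a methyl group on C9 and the atom chain C9, N3, O1, carrying a formal plus charge on N3 and a formal minus charge on O1. The other is the alkene, with C7 and C8 joined by a double bond, an acetyl group on C7 and the varied group on C8. The right-hand side of each is a single molecule with a five-membered ring of C7, C9, N3, O1 and C8, and no formal charges. Two bonds are new there: C9-C7 forms, and O1-C8 forms and closes the ring. No bond of the left-hand side is gone, but C7-C8 drops to a single bond, and the triple bond C9-N3 is drawn as a double bond on the right. The varied group sits directly on an atom whose bonds change, on both sides. On the left, C8 carries it at one end of the double bond. On the right, C8 carries it as a ring carbon bonded to O1 and C7.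

What is compared throughout is the electronic reaction energy in the gas phase; the four numbers rest on the structures optimised at B3LYP-D3(BJ)/def2-SVP; for both members the reaction energy is taken between the separate, relaxed molecules of the two sides, right-hand side less left-hand side; which member has the lower, that is the more negative, reaction energy is said only for differences above 1.0 kcal/mol.

The reaction energies at B3LYP-D3(BJ)/def2-SVP are -41.3 kcal/mol (the chloro member) and -41.3 kcal/mol (the trifluoromethyl member): to the tenth the two values agree, too close to call.

The chloro member has a reaction energy of -37.9 kcal/mol at B3LYP-D3(BJ)/def2-TZVP, the trifluoromethyl member one of -36.8 kcal/mol; the difference comes to 1.1 kcal/mol, and the lower value belongs to the chloro member.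

On paper, the trifluoromethyl member's reaction forwards and the chloro member's backwards add up to an exchange, whose energy is the trifluoromethyl member's reaction energy less the chloro member's.

The chloro member's reaction energy shifts by +3.4 kcal/mol between B3LYP-D3(BJ)/def2-SVP and B3LYP-D3(BJ)/def2-TZVP; the trifluoromethyl member's shifts by +4.5 kcal/mol; the difference between the two changes by 1.1 kcal/mol, from 0.0 kcal/mol to +1.1 kcal/mol.

For 865 counted pairs from 961 reactions of the class, signs aside, the median is 4.4 kcal/mol for a reaction energy's shift and 0.5 kcal/mol for a difference's change, and 0.9 kcal/mol bounds the change in eight pairs out of ten; a lower member can be named at B3LYP-D3(BJ)/def2-SVP in 624 pairs: at B3LYP-D3(BJ)/def2-TZVP the same member is lower in 541, the other in none, and the call is too close in 83; the pairs counted for the class include this pair.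

In the case of one more pair from this class, the difference at B3LYP-D3(BJ)/def2-TZVP can be put equal to the one at B3LYP-D3(BJ)/def2-SVP, a rule that is off by 0.9 kcal/mol or less eight times out of ten; in 541 of the 624 ranked pairs the lower member stays the same; a difference changes by 0.5 kcal/mol in the median, a reaction energy on its own shifts by 4.4 kcal/mol: at least twice as much; the 0.9 kcal/mol reflects how the differences scatter, not how accurate either level is.

Held against that rule, this pair's difference changes by 1.1 kcal/mol, outside the rule's 0.9 kcal/mol; at B3LYP-D3(BJ)/def2-SVP no lower member can be named, while at B3LYP-D3(BJ)/def2-TZVP the chloro member lies lower.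

How often such an estimate holds was counted on some computed cases of the class; for further cases it may hold less often.

The reaction energies are better taken from ωB97M-V/def2-TZVP, which on the same geometries gives -48.8 kcal/mol for the chloro member and -47.9 kcal/mol for the trifluoromethyl member.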